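`[CH:1]#[N+:4][CH2-:2].C[C:8]#[C:5]c1cccc(F)c1`

Two bonds have to be made in this step, C1-C8 and C2-C5, and you will find none drawn as breaking. Here is the reaction as drawn, with the reacting atoms numbered: `[CH:1]#[N+:4][CH2-:2].C[C:8]#[C:5]c1cccc(F)c1>>C[C:8]1=[C:5](c2cccc(F)c2)[CH2:2][N:4]=[CH:1]1`. As drawn, from left to right, this step is a 1,3-dipolar cycloaddition of a nitrile ylide to an alkyne.

Read the left-hand molecule atom by atom. C1 carries one hydrogen and a triple bond to N4, N4 carries the positive charge, and C2 is a methylene end with the negative charge. Now take the alkyne. C8 bears the methyl group, C5 bears the phenyl ring with its fluorine, and C8-C5 is drawn as a triple bond. Turn to the right-hand side of the drawing. C1 is joined to C8, C2 is joined to C5, and C8-C5 and C1-N4 are drawn as double bonds. N4 stays bonded to C1 and C2, C1 keeps its hydrogen, and C2 is a methylene carbon in the new ring. C5 keeps its phenyl ring and C8 its methyl group, and these two carbons are neighbours in that ring. Count the atoms of the ring in the drawing of the right-hand side and you get a five-membered ring with one nitrogen in it.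

From here on you need numbers, and two conventions go with them. Barriers are counted from the complex of the two partners; unless something else is named they are given in electronic energy, in the gas phase, at B3LYP-D3(BJ)/def2-SVP. The charges are IAO charges and the bond orders are of Wiberg's kind, in the IAO basis.

Now walk along the path from the left-hand end. Keep your eye on the pair C1 and C8 and on the pair C2 and C5: at 3% of the stretch of the path in which the bonds change the electronic energy at B3LYP-D3(BJ)/def2-SVP in the gas phase is 8.5 kcal/mol above the complex of the two partners, with C1-C8 at 2.65 Å (bond order 0.07), C2-C5 at 2.77 Å (0.05).

Your next stop is the top of the climb. Where does the transition state lie? The transition state lies at 26% of the stretch of the path in which the bonds change. How high is that point? The calculation gives a barrier of 12.7 kcal/mol in electronic energy above the complex of the two partners at B3LYP-D3(BJ)/def2-SVP in the gas phase. Beside it stands a barrier of 13.9 kcal/mol in electronic energy above the complex of the two partners at ωB97M-V/def2-TZVP//B3LYP-D3(BJ)/def2-SVP in the gas phase. How far have the two forming bonds come at that point? The two forming bonds have made 20% of their change in bond order at the transition state, on average: by that measure (under 40% early, over 60% late) it is early; where it lies on the way, in per cent of the stretch, is another measure. The path runs in one stage.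

Go back to C1 and C8, and to C2 and C5, on the other side of the transition state: at 77% of the stretch of the path in which the bonds change the electronic energy at B3LYP-D3(BJ)/def2-SVP in the gas phase is 35.9 kcal/mol below the complex of the two partners, with C1-C8 at 1.70 Å (bond order 0.92), C2-C5 at 1.96 Å (0.77).

At 77% of that stretch the path is not yet at its end: the energy there lies 48.9 kcal/mol above the minimum at the product end of the path. The step has a reaction energy in electronic energy between the minima at the two ends of the path at B3LYP-D3(BJ)/def2-SVP in the gas phase that comes to -84.8 kcal/mol.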